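`C/[N:7]=[C:1](\C)[N:2](C)[NH:6][NH2:9]`

I start with the ring in which the bonds change. At the saddle point the reacting atoms close a ring of six atoms: C1, N2, N6, N9, H9, N7. I trace it on the reactant, `C/[N:7]=[C:1](\C)[N:2](C)[NH:6][NH2:9]`. N7 is the imine nitrogen, double-bonded to C1. C1 carries N2. N2 carries N6, and N6 carries N9. H9 sits on N9, at the end of the chain.

Now I move the bonds. N7-H9 forms. N9-H9 breaks. N2-N6 breaks. That cuts the two end nitrogens away from the amidine. What happens to the remaining bonds? N6-N9 rises to a double bond. N2-C1 rises to a double bond. C1-N7 drops to a single bond. I check the products. One is `C[NH:7]/[C:1](C)=[N:2]\C`, an amidine again, with the double bond now on the N2 side and the former H9 on N7. The other is `[H]/[N:9]=[N:6]/[H]`. Every atom is placed. I commit to this as one step: `C/[N:7]=[C:1](\C)[N:2](C)[NH:6][NH2:9]>>C[NH:7]/[C:1](C)=[N:2]\C.[H]/[N:9]=[N:6]/[H]`.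

The saddle point and the minima on both sides of it were optimised at B3LYP-D3(BJ)/def2-SVP in the gas phase. The other levels are single points on those geometries. I need an energy convention now: what follows is electronic energy at B3LYP-D3(BJ)/def2-SVP in the gas phase wherever nothing else is named, with each barrier counted from the minimum at the reactant end of the path.

My questions are plain. How high is the climb to this saddle point? By how much does that number differ when the level is exchanged? I take the levels by name: the geometry's own, then the same without the dispersion term, then the one with the other basis set.

The shifts come before the barriers. For the dispersion-free variant, set against B3LYP-D3(BJ)/def2-SVP, B3LYP/def2-SVP//B3LYP-D3(BJ)/def2-SVP raises the barrier, counted from the minimum at the reactant end of the path, by 1.6 kcal/mol, both in electronic energy in the gas phase. For the remaining level, set against B3LYP-D3(BJ)/def2-SVP, ωB97M-V/def2-TZVP//B3LYP-D3(BJ)/def2-SVP raises the barrier, counted from the minimum at the reactant end of the path, by 7.7 kcal/mol, both in electronic energy in the gas phase.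

Then the barriers, in the same order. In the calculation, with the saddle point and the minima on both sides kept as optimised at B3LYP-D3(BJ)/def2-SVP, the barrier in electronic energy above the minimum at the reactant end of the path in the gas phase comes to 32.7 kcal/mol at B3LYP-D3(BJ)/def2-SVP, 34.4 kcal/mol at B3LYP/def2-SVP and 40.4 kcal/mol at ωB97M-V/def2-TZVP.

What of the energy between the two ends of the path? The geometry's own level yields a reaction energy in electronic energy between the minima at the two ends of the path at B3LYP-D3(BJ)/def2-SVP in the gas phase that comes to -3.6 kcal/mol. Next stands a reaction energy in electronic energy between the minima at the two ends of the path at B3LYP/def2-SVP//B3LYP-D3(BJ)/def2-SVP in the gas phase that comes to -3.9 kcal/mol. The list closes with a reaction energy in electronic energy between the minima at the two ends of the path at ωB97M-V/def2-TZVP//B3LYP-D3(BJ)/def2-SVP in the gas phase that comes to -4.8 kcal/mol.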